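The question: how does the step `FC(F)[CH2:1][OH:3].Brc1ccc([N:9]=[CH2:2])cc1>>FC(F)[CH:1]=[O:3].Brc1ccc([NH:9][CH3:2])cc1` run along its path, and where does its transition state lie?

C1 carries the difluoromethyl group, the hydroxyl group O3-H3 and the hydrogen H1. In the other molecule, C2 is a methylene end doubly bonded to N9, and N9 carries the bromophenyl ring. As drawn, H1 leaves C1 for C2 and H3 leaves O3 for N9. So H1-C2 and H3-N9 form, while H1-C1 and O3-H3 break. C1-O3 rises to a double bond and C2-N9 drops to a single bond. The step drawn here, read from left to right, is an uncatalysed transfer of two hydrogens from an alcohol to an imine.

The forecaster reasoned that the difluoromethyl group would make C1 a poor hydride donor. It reasoned that the bromophenyl ring would leave N9 only weakly basic. The forecaster judged that every group around the reacting atoms would push the barrier upward. The forecaster reasoned that shifting H3 toward N9 would build negative charge on O3 and push H1 out of C1. O3-H3 should therefore change before H1-C2. The forecaster concluded that the transition state should sit midway along the path, because the transfer of H1 would be the hard part. The forecaster pictured the two hydrogens moving in one concerted stage.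

For all that comes next, unless the sentence names something else, read every energy as electronic energy at B3LYP-D3(BJ)/def2-SVP in the gas phase and every barrier as measured from the complex of the two partners. Bond orders are Wiberg bond orders in the IAO basis and charges are IAO charges.

Take the four bonds at H3 and H1: at 3% of the stretch of the path in which the bonds change, the electronic energy at B3LYP-D3(BJ)/def2-SVP in the gas phase is 12.0 kcal/mol above the complex of the two partners, with H1-C2 at 1.91 Å (bond order 0.05), H3-N9 at 1.61 Å (0.16), H1-C1 at 1.10 Å (0.88), O3-H3 at 0.99 Å (0.71).

Do the two bonds that break change together or one after the other? Along the path O3-H3 changes before H1-C1. As for O3-H3 set against H1-C2, the blind forecast that O3-H3 would change before H1-C2 along the path has the numbers leaning in its favour: they put O3-H3 ahead, though not by enough on every measure for a firm call.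

And the shape of the path? The forecast that the path would run in one stage holds: the path runs in one stage.

How high is the barrier? The calculation gives a barrier that comes to 36.2 kcal/mol in electronic energy above the complex of the two partners at ωB97M-V/def2-TZVP//B3LYP-D3(BJ)/def2-SVP in the gas phase. For the path itself the figure is a barrier that comes to 29.1 kcal/mol in electronic energy above the complex of the two partners at B3LYP-D3(BJ)/def2-SVP in the gas phase. The blind forecast of 34.0 kcal/mol for the barrier in electronic energy above the complex of the two partners at B3LYP-D3(BJ)/def2-SVP in the gas phase proved 4.9 kcal/mol too high.

Where does the transition state lie? The blind forecast that the transition state would be central holds: at the transition state the four forming and breaking bonds stand, on average, at 52% of their change in bond order; under 40% counts as early and over 60% as late, so it is central; the per cent of the stretch measures something else, the place on the way.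

Look again at H3 and H1: at 49% of the stretch of the path in which the bonds change, the electronic energy at B3LYP-D3(BJ)/def2-SVP in the gas phase is 28.9 kcal/mol above the complex of the two partners, with H1-C2 at 1.50 Å (bond order 0.36), H3-N9 at 1.10 Å (0.66), H1-C1 at 1.29 Å (0.55), O3-H3 at 1.45 Å (0.23).

The path goes on beyond the point at 49% of that stretch: the energy there is still 27.4 kcal/mol above the minimum at the product end of the path. The step has a reaction energy that comes to 1.5 kcal/mol in electronic energy between the minima at the two ends of the path at B3LYP-D3(BJ)/def2-SVP in the gas phase.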